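Student: For `O[CH-:3][NH+:7]=[CH2:6].C[CH2:2]C>>C[CH:2](C)[CH:3](O)[NH:7][CH3:6]`, which of C3-C2, C6-H2 and C2-H2 have to be made, which has to be broken, and what barrier does the step carry?

Tutor: This step is classed by the bonds that change in it: a carbon-carbon bond forms, a carbon-hydrogen bond forms, a carbon-hydrogen bond breaks and a carbon-nitrogen double bond becomes a single bond; the other members are steps that start from two molecules, taken from a public data set and computed anew, that share this pattern. For the class it counts which bonds change and which of them share an atom, nothing else in the molecules; no member has more than 10 non-hydrogen atoms.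

C3-C2 and C6-H2 are the bonds to make, and C2-H2 is the bond to break. One partner, `[CH2:6]=[NH+:7][CH-:3]O`, is neutral as a whole but carries two formal charges on neighbouring atoms. C3 bears a hydroxyl group, one hydrogen and the negative charge, and it is bonded to N7. N7 bears one hydrogen and the positive charge, and it is double-bonded to C6, a methylene end. The other partner, `C[CH2:2]C`, is propane: C2 is its central carbon, carrying two methyl groups and H2. H2 passes from C2 to C6, as C2-H2 breaks and C6-H2 forms. C6-N7 drops to a single bond, and C3-C2 forms in the same step. At the saddle point, C2, C3, N7, C6 and H2 make up a ring of five atoms. In `[CH3:6][NH:7][CH:3](O)[CH:2](C)C`, C3 now bears an isopropyl group through the new bond to C2, C6 has become a methyl group by taking H2, and N7 is a neutral amine nitrogen.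

On geometries from B3LYP-D3(BJ)/def2-SVP throughout: electronic energies in the gas phase, with barriers from the separated molecules. +3.8 kcal/mol: by so much this step's barrier moves from B3LYP-D3(BJ)/def2-SVP, 26.7 kcal/mol, to ωB97M-V/def2-TZVP, 30.5 kcal/mol. In its class, 78 steps computed alike, the same change comes to +3.1 kcal/mol in the median and to between +1.0 kcal/mol and +6.3 kcal/mol in eight of ten: this step lies inside that span. Here the allowance outweighs the class's median move, +3.1 kcal/mol; what carries over to a next step computed alike is the barrier at B3LYP-D3(BJ)/def2-SVP plus the class's median, with an allowance of 3.2 kcal/mol, as an estimate of the barrier at ωB97M-V/def2-TZVP: the sum lay that near in eight of ten or more of the steps counted. 3.8 kcal/mol is this step's miss with nothing added, 0.7 kcal/mol its miss with the median added (26.7 kcal/mol gives 29.8 kcal/mol, against 30.5 kcal/mol at ωB97M-V/def2-TZVP); the second is within the allowance. This step belongs to the 78 steps counted.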